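`O=[C:3]1[O:6][CH2:5][C@H:8]1c1ccccn1>>O=[C:3]=[CH:8]c1ccccn1.[O:6]=[CH2:5]`

`O=[C:3]1[O:6][CH2:5][C@@H:8]1C(F)(F)F>>O=[C:3]=[CH:8]C(F)(F)F.[O:6]=[CH2:5]`

Each of the two reactions drawn here, read from left to right, is a [2+2] cycloreversion of a beta-lactone to a ketene and a carbonyl compound.

In both reactions the same ring opens. Each reactant is a cyclic ester with a four-membered ring. Going round that ring, the carbonyl carbon C3 is joined to the ring oxygen O6, O6 to the methylene carbon C5, C5 to C8, and C8 back to C3; C3 also carries the exocyclic carbonyl oxygen, and C8 carries one hydrogen and one other group. Two bonds break in each reaction, C8-C5 and O6-C3, and no new bond joins two atoms that were apart. The bond C8-C3 rises to a double bond, and so does C5-O6. The single change from one member to the other is the group on C8: the 2-pyridyl member has a pyridine ring bound through the ring carbon next to its nitrogen, and the trifluoromethyl member has a carbon bearing three fluorines. In each member that group stands directly on C8, an atom that loses a bond, and it stays on C8. The products are a ketene, with C3 doubly bound to C8 and to the carbonyl oxygen, and formaldehyde, made of C5 and O6. The ketene keeps the group of its member; the formaldehyde is the same in both.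

Two barriers that lie 1.0 kcal/mol or less apart count as too close to call; the two barriers have the same kind of zero: the reactant at its lowest located minimum; the level and the medium stay the same throughout: B3LYP-D3(BJ)/def2-SVP, in the gas phase; the geometries come from B3LYP-D3(BJ)/def2-SVP for both kinds of energy, the harmonic frequencies from the same level; the free energies are for 298.15 K, each molecule taken as an ideal gas at 1 atm.

For the 2-pyridyl member the barrier in electronic energy is 50.9 kcal/mol, for the trifluoromethyl member it is 56.7 kcal/mol; the gap is 5.8 kcal/mol, and the lower barrier is the 2-pyridyl member's.

In free energy, the 2-pyridyl member has a barrier of 47.8 kcal/mol and the trifluoromethyl member one of 52.4 kcal/mol: the 2-pyridyl member has the lower barrier, by 4.6 kcal/mol.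

The 2-pyridyl member's barrier moves by -3.1 kcal/mol from electronic energy to free energy, the trifluoromethyl member's by -4.3 kcal/mol; the trifluoromethyl member's barrier less the 2-pyridyl member's makes a gap of +5.8 kcal/mol before the change and of +4.6 kcal/mol after, a move of 1.2 kcal/mol.

Over 170 counted pairs, made of 138 reactions of this class, a single barrier moves by a median of 3.4 kcal/mol, the gap of a pair by a median of 0.5 kcal/mol, signs left aside; eight of ten gaps stay within 0.8 kcal/mol; the order that is called in electronic energy, in 129 pairs, stands in free energy in 115, is turned round in none and is too close to call in 14; this pair is among those counted.

With a further pair of the class in view, the gap in electronic energy stands for the gap in free energy, give or take 0.8 kcal/mol in eight cases of ten; a single barrier is another matter: its median move, 3.4 kcal/mol, is at least twice the gap's, 0.5 kcal/mol; what is counted is what the change of the kind of energy does to a pair's gap, not the error of the harmonic treatment.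

The gap of this pair moves by 1.2 kcal/mol, which lies beyond the 0.8 kcal/mol that covers eight cases of ten; the 2-pyridyl member has the lower barrier in electronic energy and in free energy alike: the order holds.

How often such an estimate holds was counted on some computed cases of the class; for further cases it may hold less often.

Outside that comparison, on the same geometries, the more reliable ωB97M-V/def2-TZVP gives electronic barriers of 59.0 kcal/mol for the 2-pyridyl member and 60.5 kcal/mol for the trifluoromethyl member. In free energy, by the same corrections as above, they become 55.9 kcal/mol for the 2-pyridyl member and 56.2 kcal/mol for the trifluoromethyl member, so there the two barriers are too close to rank.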